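`Br[C:1]([CH:7]=[CH2:3])=[CH2:6].O=C[C:2](Cl)=[CH2:5]`

Six carbon atoms, C1, C7, C3, C2, C5 and C6, make up the ring of reacting atoms at the saddle point, and every bond that changes lies within it. The diene `Br[C:1]([CH:7]=[CH2:3])=[CH2:6]` carries bromine on C1 and ends in the methylene carbons C3 and C6. Its partner `O=C[C:2](Cl)=[CH2:5]` bears chlorine and the aldehyde group on C2 and has C5 as its methylene end. Two bonds form: C3-C2 is a new bond to the substituted carbon, and C6-C5 is a new bond between two methylene ends. Within the diene, C3-C7 drops to a single bond, C1-C6 drops to a single bond, and C7-C1 rises to a double bond. In the other partner, C2-C5 drops to a single bond. The product `O=C[C@]1(Cl)CC=C(Br)CC1` is a cyclohexene with bromine on its double bond and a quaternary carbon holding chlorine and the aldehyde group. The saddle point located for this step is exo, with the diene s-cis.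

The stationary points were optimised at B3LYP-D3(BJ)/def2-SVP, and the remaining levels are single points on those structures. This case therefore allows a narrow question. How high is the barrier of this one step at each of the four levels? What does each level give for the reaction energy? By how much does each of the other three differ from the level of the geometries?

On conventions, what follows is electronic energy at B3LYP-D3(BJ)/def2-SVP in the gas phase wherever nothing else is named, with each barrier counted from the separated molecules. For the barriers, with the saddle point and the minima on both sides kept as optimised at B3LYP-D3(BJ)/def2-SVP, the barrier in electronic energy above the separated molecules in the gas phase comes to 8.1 kcal/mol at B3LYP-D3(BJ)/def2-SVP, 7.8 kcal/mol at B3LYP-D3(BJ)/6-31G(d), 6.4 kcal/mol at PBE0-D3(BJ)/def2-SVP and 12.9 kcal/mol at ωB97X-D/def2-SVP.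

The reaction energies are taken in the same order of levels. The level of the geometries yields a -49.3 kcal/mol reaction energy in electronic energy between the separate, relaxed molecules of the two sides at B3LYP-D3(BJ)/def2-SVP in the gas phase. With the other basis set the calculation returns a -49.0 kcal/mol reaction energy in electronic energy between the separate, relaxed molecules of the two sides at B3LYP-D3(BJ)/6-31G(d)//B3LYP-D3(BJ)/def2-SVP in the gas phase. Next stands a -59.3 kcal/mol reaction energy in electronic energy between the separate, relaxed molecules of the two sides at PBE0-D3(BJ)/def2-SVP//B3LYP-D3(BJ)/def2-SVP in the gas phase. The fourth value is a -56.0 kcal/mol reaction energy in electronic energy between the separate, relaxed molecules of the two sides at ωB97X-D/def2-SVP//B3LYP-D3(BJ)/def2-SVP in the gas phase.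

The shifts in the barrier come next, one level at a time. Set against B3LYP-D3(BJ)/def2-SVP, B3LYP-D3(BJ)/6-31G(d)//B3LYP-D3(BJ)/def2-SVP moves the barrier, counted from the separated molecules, by 0.3 kcal/mol, which counts as about the same, both in electronic energy in the gas phase. Set against B3LYP-D3(BJ)/def2-SVP, PBE0-D3(BJ)/def2-SVP//B3LYP-D3(BJ)/def2-SVP lowers the barrier, counted from the separated molecules, by 1.7 kcal/mol, both in electronic energy in the gas phase. Set against B3LYP-D3(BJ)/def2-SVP, ωB97X-D/def2-SVP//B3LYP-D3(BJ)/def2-SVP raises the barrier, counted from the separated molecules, by 4.9 kcal/mol, both in electronic energy in the gas phase. Outside that comparison, ωB97M-V/def2-TZVP, which benchmarks usually find more accurate, gives this step a barrier of 16.2 kcal/mol and a reaction energy of -49.8 kcal/mol on the same geometries.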